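The trifluoromethoxy member: `CC[N:2]=[N+:3]=[N-:4].FC(F)(F)OC[C:1]#[CH:8]>>CC[n:2]1[n:3][n:4][c:1](COC(F)(F)F)[cH:8]1`. The acetoxymethyl member: `CC[N:2]=[N+:3]=[N-:4].CC(=O)OCC[C:1]#[CH:8]>>CC[n:2]1[n:3][n:4][c:1](CCOC(C)=O)[cH:8]1`.

The pair shown is made of two reactions of a single class: each time, from left to right as drawn, a 1,3-dipolar cycloaddition of an azide to an alkyne.

Both reactions start from the same azide, with an ethyl group on N2, and both take a terminal alkyne, with a hydrogen on C8 and a methylene on C1. The left-hand side of each is those two separate molecules; the right-hand side of each is a single molecule, a triazole. The right-hand side has two new bonds, N2-C8 and N4-C1, and these close a ring of five atoms: N2, N3, N4, C1 and C8. The triple bond between C8 and C1 is gone from the drawing, and those two carbons are ring neighbours on the right. The azide's drawn double bonds, N2-N3 and N3-N4, are gone too, along with the formal charges on N3 and N4; those atoms are ring neighbours as well.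

One group is changed. In the trifluoromethoxy member, the methylene on C1 carries a trifluoromethoxy group, bonded through its oxygen. In the acetoxymethyl member, that methylene carries an acetoxymethyl group, bonded through its own methylene carbon. On both sides of both reactions the changed group sits further off, one methylene away from C1: on the alkyne at the left, on the triazole at the right.

Right-hand side less left-hand side, taken between the separate, relaxed molecules of the two sides: that is either member's reaction energy; structures are not part of the comparison: reactants and products are those optimised at B3LYP-D3(BJ)/def2-SVP for both levels; gas phase and electronic energy are common to the four reaction energies; reaction energies are ranked with their signs, the more negative being the lower, and not ranked at 1.0 kcal/mol or less apart.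

The trifluoromethoxy member's reaction energy at M06-2X/def2-TZVP amounts to -75.3 kcal/mol, the acetoxymethyl member's to -72.9 kcal/mol: the trifluoromethoxy member is lower in reaction energy by 2.4 kcal/mol.

For the reaction energy at ωB97M-V/def2-TZVP the calculation returns -78.7 kcal/mol for the trifluoromethoxy member and -76.7 kcal/mol for the acetoxymethyl member; the two differ by 2.0 kcal/mol, with the trifluoromethoxy member the lower.

Subtracting the trifluoromethoxy member's reaction energy from the acetoxymethyl member's gives the energy of a formal exchange: the acetoxymethyl member's reaction forwards, the trifluoromethoxy member's backwards.

Putting ωB97M-V/def2-TZVP in place of M06-2X/def2-TZVP shifts the trifluoromethoxy member's reaction energy by -3.4 kcal/mol and the acetoxymethyl member's by -3.8 kcal/mol; the difference between the two changes by 0.4 kcal/mol, from +2.4 kcal/mol to +2.0 kcal/mol.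

The count for this class covers 697 pairs built from 504 reactions: by size, reaction energies shift by 3.5 kcal/mol in the median and differences change by 0.2 kcal/mol; eight in ten differences change by no more than 0.4 kcal/mol; a lower member can be named at M06-2X/def2-TZVP in 469 pairs: at ωB97M-V/def2-TZVP the same member is lower in 432, the other in none, and the call is too close in 37; this pair is one of the pairs counted for the class.

If a further pair from the class is to be judged, the difference at ωB97M-V/def2-TZVP can be put equal to the one at M06-2X/def2-TZVP, a rule that is off by 0.4 kcal/mol or less eight times out of ten; of the 469 ranked pairs the ranking survives in 432; for a single reaction energy the median shift is 3.5 kcal/mol: at least twice a difference's 0.2 kcal/mol; the accuracy of either level is not what these counts test.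

In this pair the difference changes by 0.4 kcal/mol, within the rule's 0.4 kcal/mol; at M06-2X/def2-TZVP as at ωB97M-V/def2-TZVP, the lower reaction energy belongs to the trifluoromethoxy member.

How often such an estimate holds was counted on some computed cases of the class; for further cases it may hold less often.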